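`CO[c:9]1[cH:4][cH:1]c(=O)o[cH:2]1.CO[C:8]#[CH:5]>>CO[C:9]1=[CH:4][C@H:1]2C(=O)O[C@@H:2]1[C:8](OC)=[CH:5]2`

`CO[c:9]1[cH:4][cH:1]c(=O)o[cH:2]1.c1csc([C:8]#[CH:5])c1>>CO[C:9]1=[CH:4][C@H:1]2C(=O)O[C@@H:2]1[C:8](c1cccs1)=[CH:5]2`

Taken from left to right as drawn, the one reaction is a Diels-Alder reaction of a 2-pyrone with an alkyne and so is the other.

Both reactions start from one and the same ring partner, `CO[c:9]1[cH:4][cH:1]c(=O)o[cH:2]1`, a lactone ring with a methoxy group on C9. That methoxy group belongs to the ring in both reactions and is not the group that varies. The second molecule on the left-hand side is the alkyne `[CH:5]#[C:8]OC` in the methoxy member and the alkyne `[CH:5]#[C:8]c1cccs1` in the 2-thienyl member. In each alkyne, C5 is the end carbon with its hydrogen, and C8 is the inner carbon that carries the group. The right-hand side holds one bridged lactone: `COC1=C[C@H]2C=C(OC)[C@@H]1OC2=O` in the methoxy member and `COC1=C[C@@H]2C=C(c3cccs3)[C@H]1OC2=O` in the 2-thienyl member.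

Two bonds form, the same two in both reactions: C1-C5 and C2-C8. No bond breaks as drawn. C1-C4 and C9-C2 each drop to a single bond, C5-C8 drops from a triple to a double bond, and C4-C9 rises to a double bond. The carbonyl carbon and the ring oxygen now span C1 and C2 as a bridge.

The one group changed stands on C8: methoxy in the methoxy member, 2-thienyl in the 2-thienyl member. On the left-hand side it sits on an alkyne carbon, directly on an atom whose bonds change. On the right-hand side it sits on that same atom, C8, now a double-bond carbon joined to C2 through the new bond. C8 and C9 are both neighbours of C2 there.

Two reaction energies within 1.0 kcal/mol of each other are too close to call; otherwise the more negative one is named as the lower; the level B3LYP-D3(BJ)/def2-SVP and electronic energy are common to the four reaction energies; both reaction energies are defined alike: the difference between the separate, relaxed molecules of the two sides, with the left-hand side subtracted; reactants and products keep their gas-phase structures, and the solvent model is applied to these in a single-point calculation.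

In the gas phase the methoxy member shows a reaction energy of -52.0 kcal/mol, the 2-thienyl member one of -43.4 kcal/mol, so that the methoxy member lies 8.6 kcal/mol lower.

The methoxy member's reaction energy in a conductor-like polarizable continuum model of toluene amounts to -50.6 kcal/mol, the 2-thienyl member's to -42.4 kcal/mol, so that the methoxy member lies 8.2 kcal/mol lower.

The 2-thienyl member's reaction energy less the methoxy member's equals the energy of an exchange on paper, in which the 2-thienyl member's reaction runs forwards and the methoxy member's backwards.

From the gas phase to the conductor-like model of toluene, +1.4 kcal/mol is the shift of the methoxy member's reaction energy and +1.0 kcal/mol that of the 2-thienyl member's; the difference reads +8.6 kcal/mol in the gas phase and +8.2 kcal/mol in the conductor-like model of toluene and so changes by 0.4 kcal/mol.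

For this class the count runs over 533 pairs, which draw on 315 reactions: by size, reaction energies shift by 1.1 kcal/mol in the median and differences change by 0.3 kcal/mol; eight in ten differences change by no more than 0.5 kcal/mol; for the 414 pairs that can be ranked in the gas phase, the ranking in the conductor-like model of toluene is the same in 395, reversed in none and too close to call in 19; that count includes this pair.

Looking ahead to the next pair of this class, the difference in the gas phase is kept as the estimate in the conductor-like model of toluene, with 0.5 kcal/mol either way covering eight cases out of ten; the ranking is kept in 395 of 414 ranked pairs; single reaction energies are shifted at least twice as much, 1.1 kcal/mol against 0.3 kcal/mol in the median; whether the continuum model is right in itself, these counts do not say.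

Held against that rule, this pair's difference changes by 0.4 kcal/mol, within the rule's 0.5 kcal/mol; in the gas phase as in the conductor-like model of toluene, the lower reaction energy belongs to the methoxy member.

How often such an estimate holds was counted on some computed cases of the class; for further cases it may hold less often.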